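How high is the barrier in this molecule? Time to go to the drawing and read it atom by atom.

`[NH:4]([CH2:2]C1=NCCN1)[c:7]1ccc[cH:8][c:13]1-[c:10]1[n:3]([n:9]c[n:5]1)[CH:6]([CH3:12])C`

Here a triazole ring and a benzene ring are joined through C10-C13, and that bond is the moving part. OrbMol v2 (a neural network potential) provided geometries and energies. Start and end are drawn alike. The triazole ring holds N3, N9, N5, C10 and an unlabelled carbon, and the benzene ring holds C13, C7 and C8 along with its unlabelled carbons. The step is a rotation around the bond between two aromatic rings, by way of the flat form. Now read the edges of both rings. Of the four atoms beside the axis, N3 bears a branched alkyl carbon, N5 is bare, C7 bears a nitrogen substituent and C8 bears a hydrogen. Further out, C6 carries H6 and methyl groups, one of them C12. N4 carries H4 and the methylene C2, and that methylene leads on to a dihydroimidazole ring.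

The drawing leaves plenty open. How far do the rings turn against each other? Which atoms meet on the way through? Do H6 and H8 come into contact, and does H4 come near N5? Do the groups on N3 and C7 stay put while the rings turn? Does the molecule end at the energy where it began?

Take the angles to begin with. The twist of one ring against the other goes from about 50° in the starting form to 3° at the top of the barrier and to about 45° in the final form. At the top of the barrier N3 faces C8 and N5 faces C7. A second flat form, N3 beside C7, was left out. At the top of the barrier the dihedral angle N3-C10-C13-C7 comes to 176°.

Next come the contacts. At the top of the barrier, where N3 meets C8, H6···H8 is down to 1.79 Å; where N5 passes C7, the nearest approach is N5···H4 at 1.83 Å.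

Then the outer groups. The group joined through C6-N3 turns as well: the dihedral angle C12-C6-N3-N9 is 101° at the top of the barrier. C7-N4 turns as well on the way.

Now the energies, which answer the opening question. Barriers count from the first minimum, as gas-phase electronic energy. The path takes a climb of 5.6 kcal/mol to the saddle point. The path was followed from a single starting conformer. The end lies at 0.9 kcal/mol against the start, which counts as level.

One last note for my own file, on where these energies come from. The potential was trained to match ωB97M-V in def2-TZVPD.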